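The reactant side as drawn is an allyl vinyl sulfide. One sulfur joins an allyl group to an alkene carbon, and that same carbon carries a trifluoromethoxy group and a terminal methylene.

`FC(F)(F)O[C:2]([S:3][CH2:7][CH:8]=[CH2:6])=[CH2:4]>>FC(F)(F)O[C:2](=[S:3])[CH2:4][CH2:6][CH:8]=[CH2:7]`

On the product side the sulfur is doubly bonded to carbon in a thionoester, and a butenyl chain hangs on that carbon. C4-C6 forms and S3-C7 breaks, and the reacting atoms form a boat ring of six atoms at the transition state.

Bond by bond, the Wiberg order (IAO basis, at B3LYP-D3(BJ)/def2-SVP) at the reactant end of the path, then at the transition state, then at the product end: C4-C6 0.00, 0.35, 0.96; S3-C7 0.96, 0.42, 0.00; C2-S3 1.06, 1.39, 1.84; C7-C8 1.04, 1.46, 1.97; C4-C2 1.87, 1.50, 1.03; C8-C6 1.96, 1.49, 1.03.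

S3-C7 is the link between the sulfur and the allyl methylene, and C4-C6 joins the two terminal methylene carbons of the reactant. In the calculation, at the transition state S3-C7, which breaks, has gone through 57% of its change in bond order, the most among the bonds that form or break, and C4-C6, which forms, through 36%, the least.

The synchronicity at the transition state is 0.78: it is counted only over the bonds that form or break (C4-C6 and S3-C7), not over those that only change their order, and 1 would mean that all of them have gone through the same share of their change in bond order.

The IAO charges on the labelled atoms, at B3LYP-D3(BJ)/def2-SVP, in e, again at the reactant end of the path, the transition state and the product end: C4 -0.33, -0.30, -0.27; C2 0.07, 0.08, 0.12; S3 0.15, -0.03, -0.04; C7 -0.32, -0.24, -0.29; C8 -0.12, -0.14, -0.12; C6 -0.28, -0.23, -0.23.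

S3 is the sulfur, set between the carbon that bears the trifluoromethoxy group and the allyl methylene. By the computed charges, on the way to the transition state S3 has become more negative by 0.18 e: the largest such shift among the labelled atoms.

Most of the shift in charge on the labelled atoms is done by the transition state.

Two of the changing bonds end at S3. The Wiberg orders of an atom's own changing bonds, summed at the reactant end of the path, then at the transition state, then at the product end: S3 (S3-C7 and C2-S3): 2.02, 1.81, 1.84, with a value at the transition state that is neither its lowest nor its highest by as much as 0.10.

For the passage through the boat ring that closes C4-C6, the calculation gives a barrier in electronic energy above the reactant at its lowest located minimum at ωB97M-V/def2-TZVP//B3LYP-D3(BJ)/def2-SVP in the gas phase that comes to 28.8 kcal/mol.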